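Student: Which bonds change when this nitrile sulfide meets this alkene, and where along the way does the energy peak?

Tutor: Let us begin at the reactant end, where every bond still stands as drawn. The whole step, from left to right, is `c1ccc([C:2]#[N+:6][S-:3])cc1.CS[C:8](C)=[CH2:9]>>CS[C@@:8]1(C)[S:3][N:6]=[C:2](c2ccccc2)[CH2:9]1`. As drawn, from left to right, this step is a 1,3-dipolar cycloaddition of a nitrile sulfide to an alkene.

Read the left side atom by atom. In the nitrile sulfide a phenyl ring hangs on C2, and C2 is triply bonded to N6. N6 carries the positive charge and is joined to S3, which carries the negative charge. In the alkene, C8 bears a methyl group and a sulfur with a methyl group of its own, and C8 is double bonded to C9, a methylene end.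

Now the right side. The product `CS[C@]1(C)CC(c2ccccc2)=NS1` holds a five-membered ring made of one sulfur, one nitrogen and three carbons.

Comparing the two sides, C2-C9 forms and S3-C8 forms, so C2 and S3, the two ends of the nitrile sulfide, each take on a new bond to one alkene carbon. C9-C8 drops to a single bond, and C2-N6, triple on the left, is drawn double on the right. Three things remain open, and we will take each one as we reach it.

For the walk along the path, the level is B3LYP-D3(BJ)/def2-SVP in the gas phase, the energies are given in electronic energy and a barrier is counted from the complex of the two partners, unless something else is named. Bond orders are Wiberg bond orders in the IAO basis.

From here on, keep your eye on C2-C9 and S3-C8. Where does the transition state lie? The transition state is reached at 28% of the stretch of the path in which the bonds change. For C2-C9 and S3-C8, 28% into the stretch of the path in which the bonds change, the electronic energy at B3LYP-D3(BJ)/def2-SVP in the gas phase stands at 14.0 kcal/mol above the complex of the two partners; C2-C9 is 2.18 Å long (bond order 0.32), S3-C8 is 3.04 Å long (0.17).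

The climb to this saddle point comes out as a 14.0 kcal/mol barrier above the complex of the two partners, in electronic energy at B3LYP-D3(BJ)/def2-SVP in the gas phase. Beside it stands a 17.6 kcal/mol barrier above the complex of the two partners, in electronic energy at ωB97M-V/def2-TZVP//B3LYP-D3(BJ)/def2-SVP in the gas phase.

How early or late is this transition state? Early or late is judged here by the bond orders: on average the two forming bonds have come 25% of their way at the transition state (early under 40%, late over 60%), which makes it early; the place on the way, in per cent of the stretch, is a second measure.

Now the order of events. Do C2-C9 and S3-C8 change together or one after the other? Along the path C2-C9 changes before S3-C8. Taking each bond in turn, C2-C9 is half changed at 37% of the stretch of the path in which the bonds change, and S3-C8 is half changed at 54% of that stretch. The path has a single stage.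

Look again at C2-C9 and at S3-C8: 74% into the stretch of the path in which the bonds change, the electronic energy at B3LYP-D3(BJ)/def2-SVP in the gas phase stands at 11.3 kcal/mol below the complex of the two partners; C2-C9 is 1.57 Å long (bond order 0.93), S3-C8 is 2.49 Å long (0.63). At 74% of that stretch the path is not yet at its end: the energy there lies 21.8 kcal/mol above the minimum at the product end of the path. The calculation gives a reaction energy of -33.1 kcal/mol between the minima at the two ends of the path, in electronic energy at B3LYP-D3(BJ)/def2-SVP in the gas phase. With the geometries unchanged, a better level, ωB97M-V/def2-TZVP, gives this step a reaction energy of -42.8 kcal/mol.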